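In `O=[S:10]1(=O)[CH2:3][CH:7]=[CH:8][C:1](c2ccc(F)cc2)=[CH:5][CH2:2]1>>O=[S:10]=O.Fc1ccc(/[C:1](=[CH:8]/[CH:7]=[CH2:3])[CH:5]=[CH2:2])cc1` the bonds that have to break are C3-S10 and C2-S10, and no two atoms that stand apart in the reactant end up bonded to each other. As drawn, from left to right, this step is a cheletropic loss of sulfur dioxide from a 2,7-dihydrothiepine 1,1-dioxide to a hexa-1,3,5-triene whose middle double bond is cis along the chain. The reactant is a seven-membered ring that runs from S10 through C3, C7, C8, C1, C5 and C2 and back to S10. S10 is a sulfone sulfur: besides its two ring carbons it bears two doubly bonded oxygens. C3 and C2, the carbons attached to sulfur, are methylene groups, each with two hydrogens; C3 is joined to C7 and C2 to C5. The ring has two carbon-carbon double bonds, C7-C8 and C1-C5, linked by the single bond C8-C1. C1 carries a para-fluorophenyl group, while C5, C7 and C8 carry one hydrogen each. The two ends of the breaking pair are different as drawn: C2 stands two bonds from C1 and C3 stands three. Once both bonds to S10 are broken, S10 departs with its two oxygens as sulfur dioxide. The other product is an open chain of six carbons from C3 to C2, in which C3-C7, C8-C1 and C5-C2 rise to double bonds, while C7-C8 and C1-C5 drop to single bonds. C3 and C2 are now terminal methylene ends. Counted from the reactant at its lowest located minimum: electronic energies, gas phase, geometries from B3LYP-D3(BJ)/def2-SVP throughout. Between B3LYP-D3(BJ)/def2-SVP and B3LYP-D3(BJ)/def2-TZVP this step's barrier moves by +4.7 kcal/mol: from 23.4 kcal/mol to 28.1 kcal/mol. Among the 109 steps of its class computed alike the median move is +4.9 kcal/mol; between +4.3 kcal/mol and +5.3 kcal/mol lie eight of ten: this step lies inside that span. What carries over to a next step computed alike is the barrier at B3LYP-D3(BJ)/def2-SVP plus the class's median, with an allowance of 0.6 kcal/mol, as an estimate of the barrier at B3LYP-D3(BJ)/def2-TZVP: the sum lay that near in eight of ten or more of the steps counted. If nothing is added, this step's barrier at B3LYP-D3(BJ)/def2-SVP is 4.7 kcal/mol off the one at B3LYP-D3(BJ)/def2-TZVP; once the median is added the distance is 0.2 kcal/mol (the sum: 28.3 kcal/mol): within the allowance. This step is itself among the 109 steps counted. With the geometries unchanged, a better level, ωB97M-V/def2-TZVP, gives this step a barrier of 40.2 kcal/mol.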